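The question is this: for the reaction `CC[C:8]#[N+:6][N-:3]C.CCO[C:4](C)=[CH2:2]>>CCO[C@:4]1(C)[N:3](C)[N:6]=[C:8](CC)[CH2:2]1`, how high is the barrier and what does the transition state look like?

Seeing these structures, the forecaster thought that both new bonds would grow in one transition state, though to different extents. As drawn, from left to right, this step is a 1,3-dipolar cycloaddition of a nitrile imine to an alkene. Partner A is `CC[C:8]#[N+:6][N-:3]C`, which bears N3, N6 and C8, and partner B is `[CH2:2]=[C:4](C)OCC`, which bears C2 and C4. As drawn, N6 stands between C8 and N3, with a formal positive charge on N6 and a formal negative charge on N3. C8 carries an ethyl group and N3 a methyl group. In the other molecule C2 is the methylene end of the double bond, and C4 carries an ethoxy group and a methyl group. Two bonds form, C8-C2 and N3-C4, while C2-C4 drops to a single bond and C8-N6 drops from a triple to a double bond. The product is a five-membered ring of C2, C4, N3, N6 and C8.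

The forecaster reasoned that the ethoxy oxygen would push density onto C2. It reasoned that C8 would be the electrophilic end of partner A, next to the positive charge on N6. The forecaster concluded that the reach of C2 toward C8 should be the main interaction, so C8-C2 should be clearly the more advanced bond. The forecaster judged C4 a less inviting target for N3 and expected N3-C4 to stay well stretched. A small gap between the reacting frontier orbitals should keep the barrier down, while bending the linear dipole and approaching the substituted C4 should cost something. Ring formation should release much energy, so the forecaster expected an early transition state with long forming bonds.

Now the geometry. The calculation locates a saddle point with a single imaginary frequency of 335i cm-1, and the reacting atoms form a ring of five atoms there. At the methylene end, the optimised structure has C8-C2 at 2.27 Å at the transition state. The forecast of 2.15 Å for C8-C2 turned out 0.12 Å too short, which counts as a hit. At the carbon bearing the ethoxy group, the structure has N3-C4 at 2.59 Å. The forecast of 2.55 Å for N3-C4 turned out 0.04 Å too short, which counts as a hit. For comparison, the closed ring has C8-C2 at 1.51 Å at the product end of the path, alongside N3-C4 at 1.48 Å.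

The next matter is how far the bonds have come, and for this the bond orders are of Wiberg's kind, in the IAO basis and the charges are IAO charges, at B3LYP-D3(BJ)/def2-SVP. The two new bonds appear with C8-C2 with a bond order of 0.26 at the transition state and N3-C4 with a bond order of 0.14. The bonds already present in the two molecules stand with C8-N6 with a bond order of 2.03, N6-N3 with a bond order of 1.43 and C2-C4 with a bond order of 1.58. Measured along the way from the reactants, C8-C2 has covered 26% of the way to its product bond order, and N3-C4 has covered 14% of the way to its product bond order. The two forming bonds have made 20% of their change in bond order on average. The blind forecast that the transition state would be early holds: the saddle point is early.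

The motion over the saddle point comes next. C8-C2 makes up 82% of the stretching of the two forming bonds in the imaginary mode, and N3-C4 makes up 18% of the stretching of the two forming bonds in the imaginary mode. Along the path N3-C4 lags behind C8-C2, and along the path the bonds change in one stage. Between the two molecules, partner B has given up 0.06 e of charge at the transition state, and partner A has taken up 0.06 e of charge at the transition state.

Now the energy. Unless something else is named, an energy here is an electronic energy at ωB97M-V/def2-TZVP on geometries from B3LYP-D3(BJ)/def2-SVP in the gas phase and a barrier is counted from the separated molecules. Deforming the first molecule into its saddle-point shape takes an electronic distortion energy of partner A of 12.3 kcal/mol at B3LYP-D3(BJ)/def2-SVP in the gas phase. The second molecule needs an electronic distortion energy of partner B of 4.5 kcal/mol at B3LYP-D3(BJ)/def2-SVP in the gas phase. Set against these two costs stands an electronic interaction energy of -13.0 kcal/mol between the two distorted partners at the transition state at B3LYP-D3(BJ)/def2-SVP in the gas phase. The step as a whole comes with a -68.5 kcal/mol reaction energy in electronic energy between the separate, relaxed molecules of the two sides at ωB97M-V/def2-TZVP//B3LYP-D3(BJ)/def2-SVP in the gas phase.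

That leaves the barrier itself. One estimate of the climb is a barrier that comes to 3.9 kcal/mol in electronic energy above the separated molecules at B3LYP-D3(BJ)/def2-SVP in the gas phase. The reference figure for this step is a barrier that comes to 8.3 kcal/mol in electronic energy above the separated molecules at ωB97M-V/def2-TZVP//B3LYP-D3(BJ)/def2-SVP in the gas phase. The blind forecast of 12.0 kcal/mol for the barrier in electronic energy above the separated molecules at ωB97M-V/def2-TZVP//B3LYP-D3(BJ)/def2-SVP in the gas phase turned out 3.7 kcal/mol too high.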